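`c1cc([C:7]#[CH:4])co1.C1CO[BH:8]O1>>c1cc(/[CH:7]=[CH:4]/[B:8]2OCCO2)co1`

`FC(F)(F)[C:7]#[CH:4].C1CO[BH:8]O1>>FC(F)(F)/[CH:7]=[CH:4]/[B:8]1OCCO1`

The two reactions shown share their class: either one, taken from left to right as drawn, is a hydroboration of an alkyne by a free monomeric borane, boron and hydrogen adding to one side over four centres.

The 3-furyl member and the trifluoromethyl member have the same borane on the left-hand side: a five-membered ring of one boron, two oxygens and two carbons. Its boron atom, B8, carries the hydrogen H8. Beside the borane stands a terminal alkyne in each case, with the triple bond C4-C7 and a hydrogen on C4. The right-hand side is one molecule in each case, an alkene that carries the boron ring on C4. Two bonds are new on the right-hand side: C4-B8 and C7-H8. The bond B8-H8 is gone, and C4-C7 is drawn there as a double bond. The one group that is changed stands on C7. In the 3-furyl member it is a 3-furyl group, joined to C7 through a ring carbon. That ring holds four carbons and one oxygen. In the trifluoromethyl member it is a trifluoromethyl group, whose carbon bears three fluorines and is joined to C7. On both sides of each reaction the group stands directly on C7, an atom whose bonds change. On the right-hand side C7 holds the group and the former H8, so the group and B8 stand on neighbouring carbons.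

Reaction energies are ranked with their signs, the more negative being the lower, and not ranked at 1.0 kcal/mol or less apart; reactants and products keep the structures optimised at B3LYP-D3(BJ)/def2-SVP, where their harmonic frequencies are computed as well; both reaction energies are defined alike: the difference between the separate, relaxed molecules of the two sides, with the left-hand side subtracted; the level B3LYP-D3(BJ)/def2-SVP and the gas phase are common to the four reaction energies; free energy is meant at 298.15 K, with each molecule as an ideal gas at 1 atm; a product that is one molecule has less free motion than the two reactants had, and only the free energy counts that loss of entropy. Taken in electronic energy, the reaction energy is -54.8 kcal/mol in the 3-furyl member's case and -60.8 kcal/mol in the trifluoromethyl member's; the trifluoromethyl member's reaction energy is the lower of the two, by 6.0 kcal/mol. The 3-furyl member's reaction energy in free energy amounts to -39.5 kcal/mol, the trifluoromethyl member's to -46.5 kcal/mol; the trifluoromethyl member's reaction energy is the lower of the two, by 7.0 kcal/mol. The difference, the trifluoromethyl member's reaction energy less the 3-furyl member's, is itself a reaction energy: that of a formal exchange, the trifluoromethyl member's reaction run forwards and the 3-furyl member's run backwards. Between electronic energy and free energy the shifts in reaction energy are +15.3 kcal/mol for the 3-furyl member, +14.3 kcal/mol for the trifluoromethyl member; the difference between the two changes by 1.0 kcal/mol, from -6.0 kcal/mol to -7.0 kcal/mol. For this class the count runs over 90 pairs, which draw on 68 reactions: one reaction energy shifts by 15.7 kcal/mol and a pair's difference by 0.4 kcal/mol (median sizes); in eight pairs out of ten the difference changes by 0.8 kcal/mol at most; for the 57 pairs that can be ranked in electronic energy, the ranking in free energy is the same in 54, reversed in none and too close to call in 3; the pairs counted for the class include this pair. If a pair is a new one of this class, carry the difference in electronic energy over unchanged; eight times out of ten the difference in free energy lies within 0.8 kcal/mol of that; of the 57 ranked pairs the ranking survives in 54; for a single reaction energy the median shift is 15.7 kcal/mol: at least twice a difference's 0.4 kcal/mol; agreement between the two settings is counted; the accuracy of the harmonic treatment is a separate matter. Carried over unchanged, this pair's difference would be off by 1.0 kcal/mol, outside the 0.8 kcal/mol allowed; the ranking is the same both times: the trifluoromethyl member lies lower in electronic energy and in free energy.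

How often such an estimate holds was counted on some computed cases of the class; for further cases it may hold less often.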